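`CC(C)[C:9](=[CH2:5])[CH-:8][N+:4]#[C:7]C`

Bonds first, by label: C7-C5 has to be made, and nothing has to be broken outright, in `CC(C)[C:9](=[CH2:5])[CH-:8][N+:4]#[C:7]C>>CC(C)[C:9]1=[CH:8][N:4]=[C:7](C)[CH2:5]1`. The step drawn here, read from left to right, is a 1,5-electrocyclisation of a C-vinyl nitrile ylide. Notes to self on the left side: one open-chain molecule, overall neutral, with a formal minus charge on C8 and a formal plus charge on the neighbouring N4. On the right side stands one molecule again, a five-membered ring with one nitrogen in it and no formal charges. Ring order as drawn: C5, C7, N4, C8, C9, then back to C5. The two atoms being joined are different in kind: C5 is a methylene end with two hydrogens, while C7 is the carbon bearing the methyl group. C9 carries the isopropyl group, and C8 carries one hydrogen. Rest of the bookkeeping: C9-C5 is drawn double on the left and drops to a single bond. C8-C9 rises to a double bond. C7-N4 is drawn triple on the left and double on the right. In this class one molecule becomes another; the two reaction energies told here are taken between the reactant and the product, each at its lowest located minimum, as the product side's energy less the reactant side's; a single level serves throughout, B3LYP-D3(BJ)/def2-SVP in the gas phase, for geometries and harmonic frequencies too; free energies are for ideal gases at 298.15 K, each species at 1 atm. The electronic reaction energy of this step, -41.2 kcal/mol, becomes -38.4 kcal/mol in free energy: the correction amounts to +2.8 kcal/mol. The number of molecules stays the same, so translation and nearly all rotation carry over: the entropy term alone comes to +1.8 kcal/mol; zero-point energy and thermal enthalpy make up the other +1.0 kcal/mol of the correction. Across all classes, over 14,077 computed steps in which one molecule becomes another (none larger than 26 non-hydrogen atoms), 0.0 kcal/mol is the median correction, and from -1.7 kcal/mol to +2.8 kcal/mol lie four in five; where no class is known, nothing is added to the electronic reaction energy; keep a margin of 2.8 kcal/mol. The 99 steps counted for this class have their median correction at +3.4 kcal/mol, and four in five of the corrections lie between +2.6 kcal/mol and +4.0 kcal/mol; this step's own correction lies inside that range. Knowing the class sharpens the estimate: add 3.4 kcal/mol to the electronic reaction energy of a further step to reach the one in free energy, margin 0.8 kcal/mol, as far as that range reaches from the median; such a margin covers the correction alone and says nothing of how accurate either reaction energy is. Here the rule by the count of molecules leaves -41.2 kcal/mol as it stands, and the calculation gives -38.4 kcal/mol: a gap of 2.8 kcal/mol, inside that rule's margin of 2.8 kcal/mol. With the class known, -41.2 kcal/mol plus 3.4 kcal/mol comes to -37.8 kcal/mol, which leaves 0.6 kcal/mol to the computed -38.4 kcal/mol, inside the class's margin of 0.8 kcal/mol; on this step the class's rule is the closer of the two. On the same geometries the more reliable ωB97M-V/def2-TZVP gives this step an electronic reaction energy of -50.1 kcal/mol.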